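The question: how high is the barrier of the step `COc1ccccc1[C:4]([S:5][CH2:7][CH:9]=[CH2:8])=[CH2:2]>>COc1ccccc1[C:4](=[S:5])[CH2:2][CH2:8][CH:9]=[CH2:7]`, and which of its possible values does one quote?

In the reactant, C4 carries a benzene ring with a methoxy group on the neighbouring ring carbon, and it is double-bonded to the methylene C2 and single-bonded to S5. S5 carries an allyl group, with C7 as the methylene on sulfur, C9 as its middle carbon and C8 as its terminal methylene. That allyl group bears no further substituent. Reading across the arrow, C2-C8 forms and S5-C7 breaks, while C4-S5 and C7-C9 each rise to a double bond and C2-C4 and C9-C8 each drop to a single bond. As drawn, from left to right, this step is a Claisen-type [3,3]-sigmatropic rearrangement of an allyl vinyl or allyl aryl ether, sulfide or amine.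

The forecaster reasoned that the boat ring of six atoms would cost extra through lost orbital overlap. It reasoned that long bonds to sulfur would ease this cost. The forecaster expected the aryl ring on C4 to stabilise the transition state by conjugation with the forming carbon-sulfur double bond, and it expected the methoxy group to help further. The forecaster judged that nothing on the allyl fragment would speed bond formation at C8. The forecaster expected a weaker drive than in the oxygen analogue because a carbon-sulfur double bond would be a poor partner. It reasoned that the reactant would already draw on conjugation between its vinyl group and the ring. It argued that swapping a weak sulfur-carbon single bond for a strong carbon-carbon single bond would push the other way, so it expected a downhill reaction.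

A number needs a convention first: unless something else is named, an energy here is an electronic energy at ωB97M-V/def2-TZVP on geometries from B3LYP-D3(BJ)/def2-SVP in the gas phase and a barrier is counted from the reactant at its lowest located minimum. Under it, the calculation finds a 31.8 kcal/mol barrier at ωB97M-V/def2-TZVP//B3LYP-D3(BJ)/def2-SVP in the gas phase, in electronic energy, above the reactant at its lowest located minimum. The blind forecast of 31.0 kcal/mol for the barrier in electronic energy above the reactant at its lowest located minimum at ωB97M-V/def2-TZVP//B3LYP-D3(BJ)/def2-SVP in the gas phase turned out 0.8 kcal/mol too low, which counts as a hit.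

Zero-point energy is the vibrational energy that a molecule keeps even at absolute zero. With zero-point energy included, the saddle point has a 31.4 kcal/mol barrier at ωB97M-V/def2-TZVP//B3LYP-D3(BJ)/def2-SVP in the gas phase, in electronic energy with zero-point energy, above the reactant at its lowest located minimum. Next comes a 30.9 kcal/mol barrier at ωB97M-V/def2-TZVP//B3LYP-D3(BJ)/def2-SVP in the gas phase, in enthalpy, above the reactant at its lowest located minimum. Free energy then gives a 32.4 kcal/mol barrier at ωB97M-V/def2-TZVP//B3LYP-D3(BJ)/def2-SVP in the gas phase, in free energy (harmonic, 1 atm), above the reactant at its lowest located minimum. The treatment of the low modes brings a 32.1 kcal/mol barrier at ωB97M-V/def2-TZVP//B3LYP-D3(BJ)/def2-SVP in the gas phase, in free energy (low modes after Grimme, 1 atm), above the reactant at its lowest located minimum. The standard state enters with a 32.4 kcal/mol barrier at ωB97M-V/def2-TZVP//B3LYP-D3(BJ)/def2-SVP in the gas phase, in free energy (harmonic, 1 M), above the reactant at its lowest located minimum, and its low-mode counterpart is a 32.1 kcal/mol barrier at ωB97M-V/def2-TZVP//B3LYP-D3(BJ)/def2-SVP in the gas phase, in free energy (low modes after Grimme, 1 M), above the reactant at its lowest located minimum.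

Turning to other levels, one set of structures, the saddle point and the minima on both sides as optimised at B3LYP-D3(BJ)/def2-SVP, gives a barrier in electronic energy above the reactant at its lowest located minimum in the gas phase of 23.9 kcal/mol at B3LYP-D3(BJ)/def2-SVP, 29.9 kcal/mol at M06-2X/def2-TZVP, 26.7 kcal/mol at PBE0-D3(BJ)/def2-TZVP, 30.6 kcal/mol at ωB97X-D/6-311+G(d,p) and 31.8 kcal/mol at ωB97M-V/def2-TZVP. Taken one by one, with B3LYP-D3(BJ)/def2-SVP as the reference, M06-2X/def2-TZVP//B3LYP-D3(BJ)/def2-SVP gives a barrier, counted from the reactant at its lowest located minimum, that is 6.0 kcal/mol higher, in electronic energy in the gas phase. In the same comparison, with B3LYP-D3(BJ)/def2-SVP as the reference, PBE0-D3(BJ)/def2-TZVP//B3LYP-D3(BJ)/def2-SVP gives a barrier, counted from the reactant at its lowest located minimum, that is 2.8 kcal/mol higher, in electronic energy in the gas phase. The remaining pairing reads alike: with B3LYP-D3(BJ)/def2-SVP as the reference, ωB97X-D/6-311+G(d,p)//B3LYP-D3(BJ)/def2-SVP gives a barrier, counted from the reactant at its lowest located minimum, that is 6.7 kcal/mol higher, in electronic energy in the gas phase.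

As for the medium, at B3LYP-D3(BJ)/def2-SVP, in electronic energy, a conductor-like polarizable continuum model of toluene in place of the gas phase moves the barrier, counted from the reactant at its lowest located minimum, by 0.4 kcal/mol: the two values count as about the same. Among the remaining continuum models, at B3LYP-D3(BJ)/def2-SVP, in electronic energy, a conductor-like polarizable continuum model of acetonitrile in place of the gas phase moves the barrier, counted from the reactant at its lowest located minimum, by 0.9 kcal/mol: the two values count as about the same. Finally, at B3LYP-D3(BJ)/def2-SVP, in electronic energy, the SMD (solvation model based on density) continuum model of acetonitrile in place of the gas phase lowers the barrier, counted from the reactant at its lowest located minimum, by 1.3 kcal/mol.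

The step has a -5.6 kcal/mol reaction energy at ωB97M-V/def2-TZVP//B3LYP-D3(BJ)/def2-SVP in the gas phase, in electronic energy, between the minima at the two ends of the path. The geometry's method gives a -8.0 kcal/mol reaction energy at B3LYP-D3(BJ)/def2-SVP in the gas phase, in electronic energy, between the minima at the two ends of the path. The calculation also has a -2.7 kcal/mol reaction energy at ωB97M-V/def2-TZVP//B3LYP-D3(BJ)/def2-SVP in the gas phase, in electronic energy, between the reactant and the product, each at its lowest located minimum. The blind forecast of -10.0 kcal/mol for the reaction energy in electronic energy between the reactant and the product, each at its lowest located minimum at ωB97M-V/def2-TZVP//B3LYP-D3(BJ)/def2-SVP in the gas phase turned out 7.3 kcal/mol too low. The path computed for this step runs through the boat saddle point, though the chair is lower in energy.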